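The trimethylsilyl member: `C[Si](C)(C)[C:1]#[N+:9][O-:7].C[C:8]#[C:3]Br>>C[Si](C)(C)[c:1]1[n:9][o:7][c:8](C)[c:3]1Br`

The 2-chlorophenyl member: `Clc1ccccc1[C:1]#[N+:9][O-:7].C[C:8]#[C:3]Br>>C[c:8]1[o:7][n:9][c:1](-c2ccccc2Cl)[c:3]1Br`

Each of the two reactions drawn here, read from left to right, is a 1,3-dipolar cycloaddition of a nitrile oxide to an alkyne.

What stays the same in both: the alkyne, a propyne with bromine on one end. C3 carries the bromine, C8 carries the methyl group, and C3-C8 is the triple bond. The nitrile oxide unit is shared as well: C1 triple-bonded to N9, N9 singly bonded to O7, a formal plus on N9, a formal minus on O7. Two bonds form in each reaction: C1-C3 and O7-C8. Nothing is drawn as breaking. C1-N9 and C3-C8, triple on the left, stand as double bonds of the new ring on the right.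

The one group that changes sits directly on C1, an atom that gains a bond. In the trimethylsilyl member, it is a silicon atom carrying three methyl groups, with the silicon bonded to C1. In the 2-chlorophenyl member, it is a benzene ring bonded to C1 through one ring carbon, with chlorine on the ring carbon next door. The products are isoxazoles, five-membered rings running O7, N9, C1, C3, C8. Each has bromine on C3 and methyl on C8, and the varied group remains on C1.

Both members' barriers are counted from the separated molecules; the energies at both levels rest on the geometries optimised at B3LYP-D3(BJ)/def2-SVP; the kind of energy and the medium stay the same throughout: electronic energy, in the gas phase; no lower barrier is named where the two lie within 1.0 kcal/mol.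

The barriers at B3LYP-D3(BJ)/def2-SVP are 15.4 kcal/mol for the trimethylsilyl member and 11.2 kcal/mol for the 2-chlorophenyl member; between the two lies a gap of 4.2 kcal/mol, the 2-chlorophenyl member being the lower.

At B3LYP-D3(BJ)/def2-TZVP the barrier is 18.3 kcal/mol for the trimethylsilyl member and 13.5 kcal/mol for the 2-chlorophenyl member; the 2-chlorophenyl member's is the lower by 4.8 kcal/mol.

Set against B3LYP-D3(BJ)/def2-SVP, B3LYP-D3(BJ)/def2-TZVP moves the trimethylsilyl member's barrier by +2.9 kcal/mol and the 2-chlorophenyl member's by +2.3 kcal/mol; with its sign, as the 2-chlorophenyl member's barrier less the trimethylsilyl member's, the gap reads -4.2 kcal/mol and then -4.8 kcal/mol: a move of 0.6 kcal/mol.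

Over 182 counted pairs, made of 139 reactions of this class, barriers move by 2.6 kcal/mol in the median, gaps by 0.3 kcal/mol, each taken without its sign; in eight of ten pairs the gap moves by 0.8 kcal/mol at most; 99 of the pairs have a gap that is called at B3LYP-D3(BJ)/def2-SVP: at B3LYP-D3(BJ)/def2-TZVP the order is kept in 88 of these, turned round in none and too close to call in 11; the count takes in this pair too.

Where a further pair of the class comes in, what the gap is at B3LYP-D3(BJ)/def2-SVP serves as the estimate at B3LYP-D3(BJ)/def2-TZVP, and eight of ten stay within 0.8 kcal/mol of that; against a gap's 0.3 kcal/mol, a barrier's own median move is 2.6 kcal/mol: twice as much or more; these numbers are on the change of level alone, not on how true either level is.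

This pair's gap moves by 0.6 kcal/mol, within the allowance of 0.8 kcal/mol; the order of the two holds, with the 2-chlorophenyl member the lower at B3LYP-D3(BJ)/def2-SVP as at B3LYP-D3(BJ)/def2-TZVP.

How often such an estimate holds was counted on some computed cases of the class; for further cases it may hold less often.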